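Question: for the ring-forming addition of `[CH2:6]=[CH:3][C:5](=[O:8])c1ccco1` to `[CH:1]1=[CH:2]OCC1`, how high is the barrier, how long are the two new bonds at the saddle point, and where along the path does that saddle point lie?

The forecaster thought of a cycloaddition as soon as it saw the two structures. It reasoned that the enone would supply four atoms through its vinyl group and its carbonyl oxygen, and that the cyclic enol ether would supply two. The forecaster pictured the enone as the electron-poor component, and it pictured the enol ether as the electron-rich one. Such a pairing should be complementary, the forecaster argued, and the climb should then be an easy one. For the geometry, the forecaster mistook C2 for the nucleophilic end of the enol ether, which is in fact C1, and assumed that C6 would be the electrophilic counterpart. The carbon-carbon contact was therefore expected to be the tighter of the two at the saddle point. The forecaster thought that O8 and C1 would both carry negative character at the start, and it expected their contact to stay long. The forecaster judged that neither new bond would be near complete and that the two molecules would still be close to their resting shapes. From this it inferred that the transition state should come early.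

The drawn structures fix the bookkeeping. As for names, partner A is `[CH2:6]=[CH:3][C:5](=[O:8])c1ccco1`, which bears C3, C5, C6 and O8, and partner B is `[CH:1]1=[CH:2]OCC1`, which bears C1 and C2. C6-C2 forms and O8-C1 forms, which closes a new ring in the product `[CH:3]1=[C:5](c2ccco2)[O:8][C@H:1]2CCO[C@H:2]2[CH2:6]1`. Within partner A, C6-C3 drops to a single bond, C3-C5 rises to a double bond and C5-O8 drops to a single bond. Within partner B, C2-C1 drops to a single bond. The reacting atoms form a ring of six at the transition state, and the approach is endo.

The geometry comes before the energy. In the optimised saddle point the carbon-carbon contact shows a C6-C2 distance of 2.05 Å at the transition state. The forecast of 2.10 Å for C6-C2 was 0.05 Å too long, which counts as a hit. The contact between the carbonyl oxygen and the enol ether is found with an O8-C1 distance of 2.13 Å. On this second length, the forecast of 2.55 Å for O8-C1 was 0.42 Å too long. For scale, the finished ring has a C6-C2 distance of 1.52 Å at the product end of the path and an O8-C1 distance of 1.43 Å.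

The next question is how high the saddle point stands. A word on convention is needed here: what follows is electronic energy at B3LYP-D3(BJ)/def2-SVP in the gas phase wherever nothing else is named, with each barrier counted from the separated molecules. Splitting the climb into its parts, the 16.9 kcal/mol of electronic energy to distort partner A, the 12.1 kcal/mol of electronic energy to distort partner B and the electronic interaction energy of -10.7 kcal/mol between them add up to the barrier of 18.3 kcal/mol in electronic energy above the separated molecules at B3LYP-D3(BJ)/def2-SVP in the gas phase. The blind forecast of 15.0 kcal/mol for the barrier in electronic energy above the separated molecules at B3LYP-D3(BJ)/def2-SVP in the gas phase was 3.3 kcal/mol too low. The whole addition ends with a reaction energy in electronic energy between the separate, relaxed molecules of the two sides at B3LYP-D3(BJ)/def2-SVP in the gas phase that comes to -29.7 kcal/mol.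

What remains is the place of the saddle point on the path, which is read from the electronic structure; bond orders are Wiberg bond orders in the IAO basis and charges are IAO charges. For the carbon-carbon bond, C6-C2 has covered 45% of the way to its product bond order at the transition state. For the carbon-oxygen bond, O8-C1 has covered 33% of the way to its product bond order. The calculation also finds that on average the two forming bonds stand at 39% of their change in bond order. Regarding position, the blind forecast that the transition state would be early holds: the transition state is early. With the geometries unchanged, a better level, ωB97M-V/def2-TZVP, gives this step a barrier of 25.4 kcal/mol.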